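`O=[N+]([O-])c1cccc([N:4]=[N+:1]=[N-:3])c1.C[C:8]#[C:6]Br>>C[c:8]1[n:4](-c2cccc([N+](=O)[O-])c2)[n:1][n:3][c:6]1Br`

`CC(C)(C)[N:4]=[N+:1]=[N-:3].C[C:8]#[C:6]Br>>CC(C)(C)[n:4]1[n:1][n:3][c:6](Br)[c:8]1C`

The two reactions shown share their class: either one, taken from left to right as drawn, is a 1,3-dipolar cycloaddition of an azide to an alkyne.

The single change between the two structures is the group on N4: a 3-nitrophenyl group in the 3-nitrophenyl member, a tert-butyl group in the tert-butyl member. On the left-hand side of each reaction stand two molecules. One is the organic azide, a chain of three nitrogens N4, N1 and N3, with a formal positive charge on N1 and a formal negative charge on N3. The other, common to both reactions, is a propyne that carries a bromine on C6 and a methyl group on C8. On the right-hand side stands one molecule, with a five-membered triazole ring closed through N4, N1, N3, C6 and C8, and the formal charges of N1 and N3 are gone. The right-hand side has two bonds that the left-hand side lacks: N4-C8 and N3-C6. No two atoms joined on the left are parted on the right; what is gone is the triple bond C8-C6 and the drawn double bond N4-N1, both now bonds of the triazole ring. The changed group is bonded to N4 on both sides, and N4 is itself an atom whose bonds change. In the tert-butyl member, the quaternary carbon of the group is bonded directly to N4. In the 3-nitrophenyl member, a carbon of the benzene ring is bonded to N4, and the nitro group stands further off, at the meta position of that ring.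

Either member's reaction energy is a difference between the separate, relaxed molecules of the two sides: right-hand side less left-hand side; the reaction energies compared are electronic ones, from the single level B3LYP-D3(BJ)/def2-SVP; the four numbers rest on the structures optimised in the gas phase; two reaction energies within 1.0 kcal/mol of each other are too close to call; otherwise the more negative one is named as the lower.

Taken in the gas phase, the reaction energy is -72.3 kcal/mol in the 3-nitrophenyl member's case and -73.6 kcal/mol in the tert-butyl member's: the tert-butyl member is lower in reaction energy by 1.3 kcal/mol.

For the reaction energy in a conductor-like polarizable continuum model of acetonitrile the calculation returns -73.8 kcal/mol for the 3-nitrophenyl member and -76.0 kcal/mol for the tert-butyl member; the two differ by 2.2 kcal/mol, with the tert-butyl member the lower.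

Run the tert-butyl member's reaction forwards and the 3-nitrophenyl member's backwards, on paper: the energy of that exchange is the tert-butyl member's reaction energy less the 3-nitrophenyl member's.

Between the gas phase and the conductor-like model of acetonitrile the shifts in reaction energy are -1.5 kcal/mol for the 3-nitrophenyl member, -2.4 kcal/mol for the tert-butyl member; the difference reads -1.3 kcal/mol in the gas phase and -2.2 kcal/mol in the conductor-like model of acetonitrile and so changes by 0.9 kcal/mol.

In this class, where 420 pairs of 327 reactions are counted, 0.4 kcal/mol is the median size of a difference's change, 1.2 kcal/mol that of a reaction energy's shift; in eight pairs out of ten the change is 1.0 kcal/mol or less; for the 264 pairs that can be ranked in the gas phase, the ranking in the conductor-like model of acetonitrile is the same in 215, reversed in 1 and too close to call in 48; that count includes this pair.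

On a further pair from this class, the difference in the gas phase is kept as the estimate in the conductor-like model of acetonitrile, with 1.0 kcal/mol either way covering eight cases out of ten; of the 264 ranked pairs the ranking survives in 215; the 0.4 kcal/mol of a difference compares with 1.2 kcal/mol for a reaction energy on its own: at least double; the counts compare one setting with the other and give no verdict on the continuum model.

Carried over unchanged, this pair's difference would be off by 0.9 kcal/mol, within the 1.0 kcal/mol allowed; and the tert-butyl member keeps the lower reaction energy from the gas phase to the conductor-like model of acetonitrile.

How often such an estimate holds was counted on some computed cases of the class; for further cases it may hold less often.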